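Bonds first, and here is the step to read them from: `[Au+:4]<-1(<-[C:2](CN[C:1](/C(C)=N/NCCCC)=[O:3])#[CH:5]1)<-[C]1N(c2c(C(C)C)cccc2C(C)C)C=CN1c1c(C(C)C)cccc1C(C)C>>[Au:4](/[CH:5]=[C:2]1\C[NH+]=[C:1]([O:3]1)/C(C)=N/NCCCC)<-[C]1N(c2c(C(C)C)cccc2C(C)C)C=CN1c1c(cccc1C(C)C)C(C)C`. By the drawing, C2-O3 forms while Au4-C2 breaks. The step is the attack of an amide oxygen on an alkyne bound to gold. Reading the drawing, Au4 holds the alkyne C2-C5 side-on. C5 carries a hydrogen, and C2 carries a methylene group that leads to the amide nitrogen, which has its own hydrogen. C1 sits between that nitrogen and O3, and it also bears a carbon with a methyl group, the start of a hydrazone that ends in a butyl chain. Behind the geometries and energies stands a neural network potential named OrbMol v2. The ligands of Au4 at the start include a bis(diisopropylphenyl) imidazolylidene carbene. The complex carries one positive charge, with no counterion. This is one step of the cycle, from a complex taken as already formed. Now the other side of the drawing. At the end a ring runs through C2, O3, C1, the nitrogen and the methylene carbon. C5 stands outside that ring, doubly bonded to C2, with its hydrogen and with Au4 attached. O3 is singly bonded to C1, and C1 is doubly bonded to the nitrogen, which carries the positive charge and keeps its hydrogen. The carbene stays on Au4, and the hydrazone arm stays on C1.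

The drawing leaves the shape of the passage open. How far has O3 come in at the transition state, and how far has Au4 moved off C2 by then? C2-O3 moves from 2.12 Å at the saddle point to 1.46 Å at the end. Au4-C2 measures 2.58 Å at the saddle, against 2.29 Å at the start and 2.92 Å at the end. How does Au4 settle onto C5 along the way? Au4-C5 goes from 2.23 Å at the start to 2.11 Å in the transition state and to 2.04 Å at the end. The angle Au4-C5-C2 moves from 77° at the start to 97° in the transition state and to 120° at the end. And what happens to the alkyne and the amide carbonyl as the ring forms? At the start C5-C2 is 1.22 Å, at the saddle point 1.25 Å, at the end 1.31 Å. O3-C1 is 1.22 Å at the start, 1.24 Å in the transition state and 1.30 Å at the end.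

OrbMol v2 imitates ωB97M-V/def2-TZVPD; a small network taught at this level on similar steps corrected its electronic energies. Now for the energies: what does the step cost, and where does it land? Barriers are counted from the starting form, in gas-phase electronic energy. From there the step takes a climb of 8.6 kcal/mol to the saddle point. One starting conformer stands behind the barrier. The second minimum sits 7.9 kcal/mol below the first.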